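`[CH:2]#[N+:3][CH2-:9].C[C:8](C)=[CH:5][N+](=O)[O-]`

Which number do I quote as the barrier of this step, when one saddle point seems to carry so many?

Two bonds have to form, C2-C5 and C9-C8, in `[CH:2]#[N+:3][CH2-:9].C[C:8](C)=[CH:5][N+](=O)[O-]>>C[C:8]1(C)[CH2:9][N:3]=[CH:2][C@H:5]1[N+](=O)[O-]`. None is drawn as breaking, C2-N3 drops from a triple to a double bond, and C5-C8 drops to a single bond. C2 and C9 are the two ends of the three-atom chain around N3, which carries a formal positive charge, while C9 carries a formal negative one. C8 bears the two methyl groups, and C5 bears the nitro group and one hydrogen. The product is a five-membered ring. The step drawn here, read from left to right, is a 1,3-dipolar cycloaddition of a nitrile ylide to an alkene.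

How high does the energy stand at the saddle point on the way there? And does that height stay one number when the kind of energy or the level of theory changes?

We need a convention before any height: unless something else is named, barriers are counted from the separated molecules and given in electronic energy, in the gas phase, at ωB97M-V/def2-TZVP//B3LYP-D3(BJ)/def2-SVP. On that convention the step has a 6.6 kcal/mol barrier in electronic energy above the separated molecules at ωB97M-V/def2-TZVP//B3LYP-D3(BJ)/def2-SVP in the gas phase.

Start from this bare electronic energy and go through the other kinds, one at a time. With zero-point energy the step has an 8.2 kcal/mol barrier in electronic energy with zero-point energy above the separated molecules at ωB97M-V/def2-TZVP//B3LYP-D3(BJ)/def2-SVP in the gas phase. Enthalpy is the next kind, and it gives a 7.5 kcal/mol barrier in enthalpy above the separated molecules at ωB97M-V/def2-TZVP//B3LYP-D3(BJ)/def2-SVP in the gas phase. Free energy comes after that, and the step then has a 20.3 kcal/mol barrier in free energy (harmonic, 1 atm) above the separated molecules at ωB97M-V/def2-TZVP//B3LYP-D3(BJ)/def2-SVP in the gas phase.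

The soft vibrations can be handled differently. The treatment of low modes after Grimme gives each vibration an entropy between that of a harmonic oscillator and that of a free rotor, closer to the rotor the softer the vibration, while zero-point energy and enthalpy stay harmonic. Handled that way, the step has a 20.5 kcal/mol barrier in free energy (low modes after Grimme, 1 atm) above the separated molecules at ωB97M-V/def2-TZVP//B3LYP-D3(BJ)/def2-SVP in the gas phase.

The standard state is the last choice of this kind. On the other standard state the harmonic treatment gives an 18.4 kcal/mol barrier in free energy (harmonic, 1 M) above the separated molecules at ωB97M-V/def2-TZVP//B3LYP-D3(BJ)/def2-SVP in the gas phase. The treatment after Grimme gives an 18.6 kcal/mol barrier in free energy (low modes after Grimme, 1 M) above the separated molecules at ωB97M-V/def2-TZVP//B3LYP-D3(BJ)/def2-SVP in the gas phase there.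

The shifts can also be read directly on one level, in the same order. At B3LYP-D3(BJ)/def2-SVP in the gas phase, electronic energy with zero-point energy in place of electronic energy raises the barrier, counted from the separated molecules, by 1.6 kcal/mol. Next, at B3LYP-D3(BJ)/def2-SVP in the gas phase, enthalpy in place of electronic energy moves the barrier, counted from the separated molecules, by 0.9 kcal/mol: the two values count as about the same. Then comes free energy: at B3LYP-D3(BJ)/def2-SVP in the gas phase, free energy (harmonic, 1 atm) in place of electronic energy raises the barrier, counted from the separated molecules, by 13.7 kcal/mol. Last, on the other standard state, at B3LYP-D3(BJ)/def2-SVP in the gas phase, free energy (harmonic, 1 M) in place of electronic energy raises the barrier, counted from the separated molecules, by 11.8 kcal/mol.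

Now hold the geometries and vary only the level. On the geometries optimised at B3LYP-D3(BJ)/def2-SVP, the saddle point's and those of the minima on both sides, the barrier in electronic energy above the separated molecules in the gas phase comes to 3.8 kcal/mol at B3LYP-D3(BJ)/def2-SVP, 2.5 kcal/mol at B3LYP-D3(BJ)/6-31G(d), 2.7 kcal/mol at PBE0-D3(BJ)/def2-SVP, 6.1 kcal/mol at ωB97X-D/def2-SVP and 6.6 kcal/mol at ωB97M-V/def2-TZVP. Three of those levels can each be set beside the level of the geometries. In the first case only the basis set changes, and set against B3LYP-D3(BJ)/def2-SVP, B3LYP-D3(BJ)/6-31G(d)//B3LYP-D3(BJ)/def2-SVP lowers the barrier, counted from the separated molecules, by 1.3 kcal/mol; both barriers are in electronic energy in the gas phase. In the second the functional changes on the same basis set, and set against B3LYP-D3(BJ)/def2-SVP, PBE0-D3(BJ)/def2-SVP//B3LYP-D3(BJ)/def2-SVP lowers the barrier, counted from the separated molecules, by 1.1 kcal/mol; both barriers are in electronic energy in the gas phase. In the third another functional is used on that basis set, and set against B3LYP-D3(BJ)/def2-SVP, ωB97X-D/def2-SVP//B3LYP-D3(BJ)/def2-SVP raises the barrier, counted from the separated molecules, by 2.3 kcal/mol; both barriers are in electronic energy in the gas phase.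

Where does the step lead? The ring lies at the end of the path. The step has a reaction energy that comes to -61.0 kcal/mol in electronic energy between the minima at the two ends of the path at B3LYP-D3(BJ)/def2-SVP in the gas phase. It also has a reaction energy that comes to -69.9 kcal/mol in electronic energy between the minima at the two ends of the path at ωB97M-V/def2-TZVP//B3LYP-D3(BJ)/def2-SVP in the gas phase.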